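How far along its path does the saddle point of this step lie, how does that go with the reaction energy, and does this step go with its class?

At the reactant end of the path, before any bond has started to change, there is one molecule, the lactone `CC[C@]1(c2ccccn2)CC(=O)O1`, and the step as drawn is `CC[C@:7]1(c2ccccn2)[CH2:5][C:8](=O)[O:1]1>>CC[C:7](c1ccccn1)=[O:1].O=[C:8]=[CH2:5]`. As drawn, from left to right, this step is a [2+2] cycloreversion of a beta-lactone to a ketene and a carbonyl compound.

The ring of the lactone has four members. Going round it, O1 is joined to C8, C8 to C5, C5 to C7, and C7 back to O1. O1 is the ring oxygen of the ester group. C8 is the carbonyl carbon of that ester group, and its carbonyl oxygen carries no label and stays doubly bonded to C8 in the product. C5 is a methylene carbon between C7 and C8, and it bears two hydrogens and no other group. C7 carries no hydrogen: besides its two ring bonds it bears an ethyl group and a pyridine ring, attached through the ring carbon next to the pyridine nitrogen. C7 is also the stereocentre of the drawn lactone. No atom carries a formal charge on either side of the step.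

Two bonds break in this step: C5-C7 breaks and O1-C8 breaks. They are the two ring bonds that share no atom. The other two ring bonds remain, and each gains a bond order: C5-C8 rises to a double bond, and C7-O1 rises to a double bond. So the four ring atoms part into two pairs, C7 with O1 and C5 with C8.

The pair C7 and O1 ends as the ketone `CC[C:7](=[O:1])c1ccccn1`, where C7 is the carbonyl carbon, still bearing the ethyl group and the pyridine ring, and the drawn stereocentre is gone. The pair C5 and C8 ends as the ketene `[CH2:5]=[C:8]=O`, where C5 is the methylene end and C8 is the carbon bonded to the oxygen.

Counted from the minimum at the reactant end of the path, the energies are electronic, at B3LYP-D3(BJ)/def2-SVP in the gas phase; how far a bond has come is measured by the share made of its change in Wiberg bond order from end to end of the path. The barrier comes to 48.3 kcal/mol, the reaction energy to +21.8 kcal/mol. At the saddle point C5-C7 measures 2.43 Å (bond order 0.28) and O1-C8 measures 1.61 Å (bond order 0.62). The 143 steps of its class, computed alike, have a median of 62% for how far the two breaking bonds have come at the saddle point, and eight of ten lie between 55% and 68%; here it is 56% on the mean: this step lies at the lower edge of that span, within a point of its end. Up to a reaction energy of +25.4 kcal/mol, their median, these steps make up the less uphill half, with saddle points at a median of 57%; the other half at 65%: in this class the bonds have come less far at the saddle points of the less uphill steps; this step is of the less uphill half. Beside two other classes computed alike, from the most downhill on, each with its median reaction energy and the median of how far the bonds have come at its saddle points: 120 steps of the kind an epoxidation of an alkene by a peracid (the Prilezhaev reaction): -52.6 kcal/mol, 28%; 43 steps of the kind a 4 pi electrocyclic ring closure of a pentadienyl cation: -19.5 kcal/mol, 29%; this step's own class, 143 steps: +25.4 kcal/mol, 62%. A next step of this step's class has 7 points to allow for around the class's median: eight of ten or more of its steps keep within that; less far the less uphill that next step is. On the same geometries the more reliable ωB97M-V/def2-TZVP gives this step a barrier of 55.6 kcal/mol.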